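Which bonds change, and between which labelled atoms, when the sulfine adds to the alkene in this step? The two reacting carbons of the alkene carry a methyl group and a pyridine ring in `[CH2:8]=[S+:3][O-:2].C/[CH:4]=[CH:1]\c1ccncc1>>C[C@@H:4]1[O:2][S:3][CH2:8][C@@H:1]1c1ccncc1`. The step drawn here, read from left to right, is a 1,3-dipolar cycloaddition of a sulfine (a thiocarbonyl oxide) to an alkene. C4 bears the methyl group and C1 bears the pyridine ring, bound through the ring carbon opposite the nitrogen; the two groups stand cis across the C1-C4 double bond. The sulfine is a chain of three heavy atoms: C8, a methylene end, is double-bonded to S3, which carries the formal positive charge, and S3 is bonded to O2, which carries the formal negative charge. Two bonds form: C8-C1 joins the methylene end to the carbon bearing the pyridine ring, and O2-C4 joins the oxygen to the carbon bearing the methyl group. C1-C4 drops to a single bond, and C8-S3 drops to a single bond. The product is a neutral saturated ring of five atoms, with C1 and C4 as stereocentres. The transition state has the reacting atoms in a ring of five atoms and is endo with respect to the methyl group. As its zero a barrier has the separated molecules; barriers are told in electronic energy, at B3LYP-D3(BJ)/def2-SVP; the structures are the gas-phase ones throughout, and a solvent model is laid on them in single-point calculations. For this step a barrier of 8.2 kcal/mol in the gas phase stands beside one of 10.0 kcal/mol in a conductor-like polarizable continuum model of acetonitrile: the change of medium shifts the barrier by +1.8 kcal/mol. Taking the 492 counted steps of the class together, this change of medium moves the barrier by +2.5 kcal/mol in the median; +1.2 kcal/mol to +3.6 kcal/mol covers eight of ten steps; this step is one of the counted; it lies within that span. With a further step of the class in view, the barrier in the conductor-like model of acetonitrile is estimated as the one in the gas phase plus 2.5 kcal/mol, plus or minus 1.3 kcal/mol (so far does the span reach from its median); that margin is on the change of medium alone; with 1.3 kcal/mol of margin on 2.5 kcal/mol, eight cases of ten share the sign of the shift, while its size runs from +1.2 kcal/mol to +3.6 kcal/mol. On the present step 8.2 kcal/mol plus 2.5 kcal/mol comes out at 10.7 kcal/mol, while the conductor-like model of acetonitrile gives 10.0 kcal/mol, and that leaves 0.7 kcal/mol, inside the margin; had nothing been added, 1.8 kcal/mol would lie between the two. A basis as small as def2-SVP describes oxidised sulfur poorly. This step's gas-phase barrier is better taken from ωB97M-V/def2-TZVP, which on the same geometries gives 19.1 kcal/mol.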